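`C[C:8](C)=[C:3](N)/[N:9]=[CH:4]\N`

Two methyl groups sit on C8, one amino group sits on C3, and C4 carries an amino group and a hydrogen: `C[C:8](C)=[C:3](N)/[N:9]=[CH:4]\N>>C[C:8]1(C)[N:9]2[C:3]1(N)[CH:4]2N`. The steps classed with this one are steps that start from one molecule, taken from a public data set and computed anew; they share one pattern of bonds with it: a carbon-carbon bond forms, a carbon-nitrogen bond forms, a carbon-carbon double bond becomes a single bond and a carbon-nitrogen double bond becomes a single bond. For the class it counts which bonds change and which of them share an atom, nothing else in the molecule; no member has more than 9 non-hydrogen atoms.

How are these atoms linked in the reactant? They make up an open chain, and the molecule holds no ring. C8 is doubly bonded to C3, C3 is singly bonded to N9, and N9 is doubly bonded to C4. N9 has its two carbon neighbours and no further group, and C3 has no hydrogen.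

Which bonds change? C3-C4 forms between the two carbons on either side of N9. C8-N9 forms between the nitrogen and the carbon with the two methyl groups, across C3. Each new bond thus spans one atom of the chain. C3-C8 drops to a single bond, and C4-N9 drops to a single bond. At the saddle point the reacting atoms form a ring of four atoms.

What is new in the product? Two three-membered rings appear, one of C3, C8 and N9, the other of C3, C4 and N9, and they share the link between C3 and N9. N9 now bears three carbons, and C3 has three ring neighbours beside its amino group. C4 and C8 each have two ring neighbours.

The geometries come from B3LYP-D3(BJ)/def2-SVP; the barriers, electronic energies in the gas phase, count from the minimum at the reactant end of the path. This step's barrier reads 78.1 kcal/mol at B3LYP/def2-SVP and 77.7 kcal/mol at B3LYP-D3(BJ)/def2-SVP, a move by -0.4 kcal/mol. Among the 91 steps of its class computed alike the median move is -0.4 kcal/mol; between -1.6 kcal/mol and +0.5 kcal/mol lie eight of ten: this step lies inside that span. In the median the class hardly moves, by -0.4 kcal/mol: what matters is the allowance; for a next step computed alike expect the barrier at B3LYP-D3(BJ)/def2-SVP within 1.2 kcal/mol of its barrier at B3LYP/def2-SVP plus the class's median: in the class itself that held for eight of ten or more of the steps. For this step the sum of 78.1 kcal/mol and the median is 77.7 kcal/mol; the barrier at B3LYP-D3(BJ)/def2-SVP is 77.7 kcal/mol, 0.0 kcal/mol away, within the allowance; without the median the distance is 0.4 kcal/mol. This step is one of the 91 steps counted.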